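`C[C:3]1(C)[C:1](=O)[C@H:7](C)[CH2:6]1`

Student: How high is the barrier for splitting this cyclobutanone, and how does the number depend on the level at which it is evaluated?

Tutor: Begin with the bonds. Two ring bonds must go: C3-C1 breaks and C7-C6 breaks. The other two ring bonds stay and change character: C3-C6 rises to a double bond, and C7-C1 rises to a double bond. You can read all of that off the labelled reaction, `C[C:3]1(C)[C:1](=O)[C@H:7](C)[CH2:6]1>>C[C:3](C)=[CH2:6].C[CH:7]=[C:1]=O`.

The reactant `C[C@@H:7]1[CH2:6][C:3](C)(C)[C:1]1=O` is a ring of four carbons. C1 is the carbonyl carbon, C3 carries two methyl groups, C6 is the methylene carbon, and C7 carries one methyl group and one hydrogen. Cut the two bonds named above and the ring separates into two molecules. C3 and C6 leave as the alkene `[CH2:6]=[C:3](C)C`. C7 and C1, with the oxygen still on C1, leave as `C[CH:7]=[C:1]=O`. At the saddle point the reacting atoms form a ring of four atoms, namely C1, C3, C6 and C7.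

The saddle point and the minima on both sides of it were optimised at B3LYP-D3(BJ)/def2-SVP, and every other level is a single point on those structures. What does the climb cost at the level of the optimisation? What remains when the dispersion term is left out? What does ωB97M-V/def2-TZVP make of the same step?

A word on convention before any energy: what follows is electronic energy at B3LYP-D3(BJ)/def2-SVP in the gas phase wherever nothing else is named, with each barrier counted from the minimum at the reactant end of the path.

For the climb out of the cyclobutanone the calculation gives a barrier in electronic energy above the minimum at the reactant end of the path at B3LYP-D3(BJ)/def2-SVP in the gas phase that comes to 50.2 kcal/mol. For the products against the reactant it gives a reaction energy of 24.2 kcal/mol in electronic energy between the minima at the two ends of the path at B3LYP-D3(BJ)/def2-SVP in the gas phase.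

Next comes the same method with the dispersion term removed, where the calculation gives a barrier in electronic energy above the minimum at the reactant end of the path at B3LYP/def2-SVP//B3LYP-D3(BJ)/def2-SVP in the gas phase that comes to 50.4 kcal/mol. As for the correction itself, at B3LYP-D3(BJ)/def2-SVP, in electronic energy, the D3(BJ) dispersion term moves the barrier, counted from the minimum at the reactant end of the path, by 0.2 kcal/mol, which counts as about the same. The step as a whole comes out with a reaction energy of 21.8 kcal/mol in electronic energy between the minima at the two ends of the path at B3LYP/def2-SVP//B3LYP-D3(BJ)/def2-SVP in the gas phase.

Then the third level, for which the calculation gives a barrier in electronic energy above the minimum at the reactant end of the path at ωB97M-V/def2-TZVP//B3LYP-D3(BJ)/def2-SVP in the gas phase that comes to 55.4 kcal/mol. It also gives a reaction energy of 25.5 kcal/mol in electronic energy between the minima at the two ends of the path at ωB97M-V/def2-TZVP//B3LYP-D3(BJ)/def2-SVP in the gas phase. Set against the level of the optimisation, in electronic energy in the gas phase, the change from B3LYP-D3(BJ)/def2-SVP to ωB97M-V/def2-TZVP//B3LYP-D3(BJ)/def2-SVP raises the barrier, counted from the minimum at the reactant end of the path, by 5.1 kcal/mol.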